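Across `CC(C)O[C:5](/[CH:2]=[CH:4]\[CH:6]=[CH:3]\C)=[C:7]=O>>CC(C)O[C:5]1=[CH:2][CH:4]=[CH:6][C@H:3](C)[C:7]1=O`, C7-C3 forms, C7-C5 drops to a single bond, C2-C4 drops to a single bond, C6-C3 drops to a single bond, C5-C2 rises to a double bond and C4-C6 rises to a double bond; no atom or group leaves the molecule. The reactant is an open-chain ketene in which C7 is double-bonded to the ketene oxygen and to C5. C5, the outer carbon of the ketene, bears an isopropoxy group through its oxygen and, beside it, the diene chain. That chain runs from C2 through C4 and C6 to its end carbon C3, which carries a methyl group and one hydrogen, while C2, C4 and C6 each carry one hydrogen. The product is a ketone whose six-membered ring consists of carbon atoms alone. In it C7 is the carbonyl carbon, bonded to C3 and C5, C3 is a stereocentre that bears its methyl group, one hydrogen and C7, and C5 is a ring alkene carbon with the isopropoxy group on it.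

The numbers of 33 reactions of our own computing, each, as drawn, a six-electron ring closure of a dienylketene to a cyclohexa-2,4-dienone, stand together on a card (a summary in numbers, counted over reactions of one class) of this reaction's class; without exception they start from a dienylketene with an (E) methyl group on the diene's end carbon and a group on the ketene's outer carbon. All energies here are electronic, at ωB97M-V/def2-TZVP//B3LYP-D3(BJ)/def2-SVP in the gas phase, and a barrier is measured from the minimum at the reactant end of the path. With 8.9 kcal/mol as their median, eight of ten of the card's barriers fall between 4.7 kcal/mol and 10.9 kcal/mol. On its own members, one left out at a time, the card's estimate errs by 1.6 kcal/mol on the mean and stays within two kcal/mol for 67% of them. The estimate for this reaction is 9.0 kcal/mol: the median of the members beside it. Computed for this reaction itself, the barrier is 4.5 kcal/mol. This reaction's barrier falls under the lower end of the span of eight of ten of the card's barriers. The estimate is 4.5 kcal/mol too high; this miss is larger than the card's mean error, 1.6 kcal/mol. At the saddle point, C7-C3 spans 2.16 Å to 2.32 Å over the card's middle eight tenths, is estimated at 2.23 Å and calculated at 2.33 Å.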